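Notes on one radical step. The forecaster could see the structures, the bonds that change, the level, the medium and what was asked, but it could see none of the calculated numbers. The reaction as drawn: `c1c(C)ccc(c1)-c1[c:3](cnc2c1cc(s2)C)[CH:5]CCC.c1c(cccc1)S([CH:7]=[CH2:1])(=O)=O>>c1cccc(c1)S([CH:7][CH2:1][C@H:5]([c:3]1cnc2sc(C)cc2c1-c1ccc(cc1)C)CCC)(=O)=O`

The step is an attack of a carbon radical on an alkene that carries an acceptor group.

Reading the drawing: the substrate has its radical centre at C5, which bears the propyl chain and is bonded to the ring carbon C3. In the phenyl vinyl sulfone, C7 carries the sulfonyl group and C1 is the methylene end of the double bond. Across the arrow, C5-C1 forms, and the product has its radical centre at C7.

The forecaster reasoned that the radical would be delocalized into the electron-poor ring system and therefore stabilized and not very reactive. It expected the twisted neighbouring aryl group and the propyl chain to obstruct one approach to C5. The forecaster argued that the new bond would cost the radical its delocalization. It also expected the sulfonyl group to stabilize the new radical only moderately, so the step should release energy, though less than for a simple alkyl radical. The sulfone should lower the acceptor orbital of the alkene, and attack at the methylene carbon should be favourable. The forecaster expected these two effects to restrain the electronic part of the barrier. It expected a further free energy cost for tightening the floppy arrangement of the two partners. A stabilized radical and this limited release of energy should give a transition state slightly later than for reactive alkyl radicals. The forecaster concluded with one figure for the barrier and one for the C5-C1 distance at the saddle point.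

Now the calculation. For the energies, the measure is gas-phase free energy (298 K, 1 atm, low modes treated after Grimme), from the complex of the two partners.

A neural network potential named OrbMol v2 supplied the coordinates and energies.

How high is the step? The climb comes out as a barrier of 13.4 kcal/mol. On the height, the blind forecast of 11.0 kcal/mol for the barrier turned out 2.4 kcal/mol too low. The overall energetics of the step come to a -8.8 kcal/mol reaction energy between the path's two minima. Just one starting conformer and arrangement of the partners was followed.

Next, the geometry. The alkene linkage shows a C1-C7 distance of 1.32 Å at the path's start, a C1-C7 distance of 1.36 Å in the transition state and a C1-C7 distance of 1.48 Å at the end of the path. The link from the radical carbon into the ring shows a C5-C3 separation of 1.41 Å in the path's first minimum, a C5-C3 distance of 1.45 Å at the saddle point and a C5-C3 distance of 1.51 Å at the end of the path. For the new bond, the optimised structures have C5-C1 of length 1.55 Å at the path's end and a C5-C1 distance of 2.16 Å at the saddle. The forecast of 2.27 Å for C5-C1 lay 0.11 Å too long. The potential imitates ωB97M-V in def2-TZVPD.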